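The ring in which the bonds change has five atoms at the saddle point, and its members can be read off the reaction as drawn: `[CH:4]#[N+:1][NH-:7].C[Si](C)(C)[C:9]#[CH:5]>>C[Si](C)(C)[c:9]1[cH:4][n:1][nH:7][cH:5]1`.

The three-atom reactant, `[CH:4]#[N+:1][NH-:7]`, is a short chain: C4 bears one hydrogen and is triply bonded to N1, N1 bears the formal positive charge, and N1 is singly bonded to N7, which bears one hydrogen and the formal negative charge. The alkyne, `C[Si](C)(C)[C:9]#[CH:5]`, has two different ends: C9 bears the trimethylsilyl group, and C5 is the terminal carbon with its hydrogen. A triple bond joins the two.

The labels settle which end meets which. C4 is joined to the silyl-bearing C9, and N7 is joined to the terminal C5. C4-C9 and N7-C5 form in the same step, and these are the two new bonds that close the chain onto the alkyne. C4-N1 drops to a double bond in the drawn product, and C9-C5 drops to a double bond as well.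

The product, `C[Si](C)(C)[c:9]1[cH:4][n:1][nH:7][cH:5]1`, is a ring of five atoms, and read around it they come in the order C4, N1, N7, C5, C9. The trimethylsilyl group stays on C9, which now stands between the two ring carbons that bear hydrogen, and N7 keeps its hydrogen. Both formal charges are gone, and every atom of the two reactants is still present.

What remains to ask is how high the barrier to this step stands.

Energies are electronic, at B3LYP-D3(BJ)/def2-SVP; the barrier is counted from the complex of the two partners; each number in a solvent rests on single points at the gas-phase geometries and is set against the gas phase; 0.5 kcal/mol or less counts as about the same.

The calculation gives the step a barrier of 11.9 kcal/mol in the gas phase.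

The conductor-like model raises the barrier by 0.2 kcal/mol in acetonitrile and raises it by 0.1 kcal/mol in toluene: both count as about the same as in the gas phase.

SMD lowers the barrier by 0.6 kcal/mol in acetonitrile and lowers it by 0.3 kcal/mol in toluene: the second counts as about the same as in the gas phase.

Between the conductor-like model and SMD the barrier differs most for acetonitrile: by 0.8 kcal/mol, SMD's being the lower.

The charges are IAO charges.

The labelled atoms are C4, N1 and N7 of the three-atom reactant and C9 and C5 of the alkyne; at them C4-C9 and N7-C5 form, and C4-N1 and C9-C5 drop to double bonds.

Signs aside, the labelled atoms bear 0.21 e less charge at the transition state than at the reactant end of the path.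

In every 100 steps computed alike whose labelled atoms bear over 0.10 e less charge, signs aside, at the transition state, acetonitrile in the conductor-like model lowers the barrier in 31, raises it in 34 and leaves it about the same in 35: this step belongs to the 35 with about the same barrier; in SMD acetonitrile lowers this step's barrier.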